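The 4-pyridyl member: `c1cc([C:2]([C:1]2=[C:5]([CH3:6])CCC2)=[O:4])ccn1>>c1cc(/[C:2](=[C:1]2\CCC[C:5]2=[CH2:6])[OH:4])ccn1`

The cyclopropyl member: `C1C[C:5]([CH3:6])=[C:1]([C:2](C2CC2)=[O:4])C1>>C1C[C:5](=[CH2:6])/[C:1](=[C:2](/C2CC2)[OH:4])C1`

Each of the two reactions drawn here, read from left to right, is a [1,5] sigmatropic shift of hydrogen from a methyl group, cis to the carbonyl group, to the oxygen of an enone or enal, giving a dienol.

The single change is the group on C2: the 4-pyridyl member carries a 4-pyridyl group there, the cyclopropyl member a cyclopropyl group, and every other atom is the same in both. In the 4-pyridyl member this group is a six-membered ring holding one nitrogen, joined through the ring carbon opposite that nitrogen. In the cyclopropyl member it is a three-membered carbon ring. Each reactant is a ketone on a five-membered carbon ring with one double bond. That double bond is C1-C5. C5 carries the methyl carbon C6, and C1 carries the carbonyl carbon C2, with O4 as the carbonyl oxygen.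

In both members, H6-C6 breaks and H6-O4 forms. C6-C5 rises to a double bond, C5-C1 drops to a single bond, C1-C2 rises to a double bond, and C2-O4 drops to a single bond. The changed group thus sits on an atom next to O4, the atom that gains H6, and its own bond to C2 is drawn alike on both sides. Each product is a dienol: C6 is a methylene end on C5, and C2, outside the ring, bears the hydroxyl group and the changed group.

The energies in both media rest on the geometries optimised in the gas phase; every barrier below is an electronic energy at B3LYP-D3(BJ)/def2-SVP; for either member a barrier is the height above the reactant at its lowest located minimum; no lower barrier is named where the two lie within 1.0 kcal/mol.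

In the gas phase the barrier is 28.1 kcal/mol for the 4-pyridyl member and 29.6 kcal/mol for the cyclopropyl member, a gap of 1.5 kcal/mol with the 4-pyridyl member as the lower.

In a conductor-like polarizable continuum model of toluene, the 4-pyridyl member has a barrier of 28.8 kcal/mol and the cyclopropyl member one of 30.2 kcal/mol; between the two lies a gap of 1.4 kcal/mol, the 4-pyridyl member being the lower.

Set against the gas phase, the conductor-like model of toluene moves the 4-pyridyl member's barrier by +0.7 kcal/mol and the cyclopropyl member's by +0.6 kcal/mol; the gap, the cyclopropyl member's barrier less the 4-pyridyl member's, goes from +1.5 kcal/mol to +1.4 kcal/mol: a move of 0.1 kcal/mol.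

With 199 pairs of 138 reactions of this class counted, 0.6 kcal/mol is the median size of a barrier's move and 0.1 kcal/mol that of a gap's; eight of ten gaps move by 0.3 kcal/mol or less; taken over the 77 pairs whose gap is called in the gas phase: the same order in the conductor-like model of toluene in 69, the other order in none, too close to call in 8; the class's count takes in this pair too.

With a further pair of the class in view, the gap in the gas phase carries over to the conductor-like model of toluene as it is, within 0.3 kcal/mol in eight cases of ten; a single barrier is another matter: its median move, 0.6 kcal/mol, is at least twice the gap's, 0.1 kcal/mol; these numbers leave aside how near the continuum model comes to the truth.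

With 0.1 kcal/mol, the move of this pair's gap lies within the allowance of 0.3 kcal/mol; the pair's order holds: the 4-pyridyl member has the lower barrier in the gas phase and in the conductor-like model of toluene.

How often such an estimate holds was counted on some computed cases of the class; for further cases it may hold less often.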